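`FC(F)(F)c1cccc(/[CH:3]=[S+:9]/[O-:7])c1.FC(F)(F)[C:5]#[CH:1]`

Two bonds have to be made, C3-C1 and O7-C5, in this reaction: `FC(F)(F)c1cccc(/[CH:3]=[S+:9]/[O-:7])c1.FC(F)(F)[C:5]#[CH:1]>>FC(F)(F)c1cccc([C@H:3]2[S:9][O:7][C:5](C(F)(F)F)=[CH:1]2)c1`. No bond breaks as drawn, yet C3-S9 drops to a single bond, and C1-C5, a triple bond on the left, ends as a double bond on the right. Trace the new connections and you get a ring of five atoms: C3, S9, O7, C5 and C1, with the trifluoromethyl group on C5 and the aryl ring on C3.

The step drawn here, read from left to right, is a 1,3-dipolar cycloaddition of a sulfine (a thiocarbonyl oxide) to an alkyne.

So what do you answer when someone asks for the barrier of this step? How high is the climb, and does one number say it? What happens to that number when you change the kind of energy, the method or the surroundings?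

One convention comes in here: unless something else is named, an energy here is an electronic energy at ωB97M-V/def2-TZVP on geometries from B3LYP-D3(BJ)/def2-SVP in the gas phase, and a barrier is counted from the separated molecules. The calculation starts you on a barrier in electronic energy above the separated molecules at ωB97M-V/def2-TZVP//B3LYP-D3(BJ)/def2-SVP in the gas phase that comes to 17.3 kcal/mol.

Now walk through the kinds of energy, one at a time, for that same saddle point. Zero-point energy is the vibrational energy a molecule keeps even in its lowest vibrational state. Count that term in and you have a barrier in electronic energy with zero-point energy above the separated molecules at ωB97M-V/def2-TZVP//B3LYP-D3(BJ)/def2-SVP in the gas phase that comes to 18.1 kcal/mol. Enthalpy comes next, with a barrier in enthalpy above the separated molecules at ωB97M-V/def2-TZVP//B3LYP-D3(BJ)/def2-SVP in the gas phase that comes to 17.7 kcal/mol. What about free energy? Here you meet a barrier in free energy (harmonic, 1 atm) above the separated molecules at ωB97M-V/def2-TZVP//B3LYP-D3(BJ)/def2-SVP in the gas phase that comes to 30.8 kcal/mol. Seen from the geometry's own level, going from electronic energy to free energy (harmonic, 1 atm) at B3LYP-D3(BJ)/def2-SVP in the gas phase raises the barrier, counted from the separated molecules, by 13.5 kcal/mol. Change the treatment of the low modes and you read a barrier in free energy (low modes after Grimme, 1 atm) above the separated molecules at ωB97M-V/def2-TZVP//B3LYP-D3(BJ)/def2-SVP in the gas phase that comes to 31.8 kcal/mol. Now take the harmonic treatment to the other standard state, and there stands a barrier in free energy (harmonic, 1 M) above the separated molecules at ωB97M-V/def2-TZVP//B3LYP-D3(BJ)/def2-SVP in the gas phase that comes to 28.9 kcal/mol. Both changes at once bring a barrier in free energy (low modes after Grimme, 1 M) above the separated molecules at ωB97M-V/def2-TZVP//B3LYP-D3(BJ)/def2-SVP in the gas phase that comes to 29.9 kcal/mol.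

What if you keep the structures and change the method? With the saddle point and the minima on both sides kept as optimised at B3LYP-D3(BJ)/def2-SVP, the barrier in electronic energy above the separated molecules in the gas phase comes to 8.5 kcal/mol at B3LYP-D3(BJ)/def2-SVP, 15.2 kcal/mol at B3LYP/6-31G(d), 10.8 kcal/mol at M06-2X/6-31G(d), 14.5 kcal/mol at PBE0-D3(BJ)/def2-TZVP and 17.3 kcal/mol at ωB97M-V/def2-TZVP. How does each method compare with the geometry's own level? Going from B3LYP-D3(BJ)/def2-SVP to B3LYP/6-31G(d)//B3LYP-D3(BJ)/def2-SVP, in electronic energy in the gas phase, raises the barrier, counted from the separated molecules, by 6.7 kcal/mol. Next, going from B3LYP-D3(BJ)/def2-SVP to M06-2X/6-31G(d)//B3LYP-D3(BJ)/def2-SVP, in electronic energy in the gas phase, raises the barrier, counted from the separated molecules, by 2.3 kcal/mol. Then, going from B3LYP-D3(BJ)/def2-SVP to PBE0-D3(BJ)/def2-TZVP//B3LYP-D3(BJ)/def2-SVP, in electronic energy in the gas phase, raises the barrier, counted from the separated molecules, by 6.0 kcal/mol.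

Last comes the medium, with four continuum models to go through. Going from the gas phase to a conductor-like polarizable continuum model of acetonitrile at B3LYP-D3(BJ)/def2-SVP, in electronic energy, raises the barrier, counted from the separated molecules, by 1.4 kcal/mol. Next, going from the gas phase to the SMD (solvation model based on density) continuum model of acetonitrile at B3LYP-D3(BJ)/def2-SVP, in electronic energy, moves the barrier, counted from the separated molecules, by 0.4 kcal/mol, which counts as about the same. Then, going from the gas phase to a conductor-like polarizable continuum model of toluene at B3LYP-D3(BJ)/def2-SVP, in electronic energy, moves the barrier, counted from the separated molecules, by 0.8 kcal/mol, which counts as about the same. Finally, going from the gas phase to the SMD (solvation model based on density) continuum model of toluene at B3LYP-D3(BJ)/def2-SVP, in electronic energy, moves the barrier, counted from the separated molecules, by 0.4 kcal/mol, which counts as about the same.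

And where does the step lead?

The step has a reaction energy in electronic energy between the minima at the two ends of the path at B3LYP-D3(BJ)/def2-SVP in the gas phase that comes to -61.5 kcal/mol.

The calculation also finds a reaction energy in electronic energy between the minima at the two ends of the path at ωB97M-V/def2-TZVP//B3LYP-D3(BJ)/def2-SVP in the gas phase that comes to -53.8 kcal/mol.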